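`C[C:1](=[CH2:6])[CH-:5][N+:4](c1ccc(C#N)cc1)=[CH2:7]>>C[C:1]1=[CH:5][N:4](c2ccc(C#N)cc2)[CH2:7][CH2:6]1`

`C[C:1](=[CH2:6])[CH-:5][N+:4](Cc1ccccc1)=[CH2:7]>>C[C:1]1=[CH:5][N:4](Cc2ccccc2)[CH2:7][CH2:6]1`

Read from left to right, both reactions drawn here are of one class: each is a 1,5-electrocyclisation of a C-vinyl azomethine ylide.

The single change between the two structures is the group on N4. The 4-cyanophenyl member carries a 4-cyanophenyl group there, with a ring carbon bonded directly to N4 and the cyano group on the opposite ring carbon. The benzyl member carries a benzyl group, with a methylene carbon between N4 and the phenyl ring. All other atoms are common to both reactions. Each reactant is an open chain of five atoms: C7, N4, C5, C1 and C6. N4 bears the formal positive charge and is doubly bonded to the methylene end C7. C5 bears the formal negative charge and is singly bonded to N4 and C1. C1 carries a methyl group and is doubly bonded to the methylene end C6. In both reactions C7-C6 forms, and this new bond closes a five-membered ring. C1-C6 drops to a single bond, N4-C7 drops to a single bond, and C5-C1 rises to a double bond. The varied group stands on N4, the ring atom next to C7, which is one end of the new bond. Each product is a neutral ring with the methyl group on C1 and the varied group on N4.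

For either member a barrier is the height above the reactant at its lowest located minimum; the barriers are given in electronic energy, all of them at B3LYP-D3(BJ)/def2-SVP; the geometries come from the gas phase for both media; which barrier is the lower is said only for gaps over 1.0 kcal/mol. In the gas phase, the 4-cyanophenyl member has a barrier of 7.4 kcal/mol and the benzyl member one of 9.9 kcal/mol: the two lie 2.5 kcal/mol apart, and the 4-cyanophenyl member has the lower barrier. The barriers in a conductor-like polarizable continuum model of acetonitrile are 7.3 kcal/mol for the 4-cyanophenyl member and 10.7 kcal/mol for the benzyl member; the 4-cyanophenyl member's is the lower by 3.4 kcal/mol. Going from the gas phase to the conductor-like model of acetonitrile, the barrier of the 4-cyanophenyl member moves by -0.1 kcal/mol, that of the benzyl member by +0.8 kcal/mol: the gap (the benzyl member's barrier less the 4-cyanophenyl member's) goes from +2.5 kcal/mol to +3.4 kcal/mol and so moves by 0.9 kcal/mol. For the 141 pairs counted in this class, which 99 reactions make up, barriers move by 0.3 kcal/mol in the median, gaps by 0.3 kcal/mol, each taken without its sign; in eight of ten pairs the gap moves by 0.9 kcal/mol at most; 72 of the pairs have a gap that is called in the gas phase: in the conductor-like model of acetonitrile the order is kept in 54 of these, turned round in none and too close to call in 18; this pair is one of those counted. As for a further pair of this class, the gap in the gas phase carries over to the conductor-like model of acetonitrile as it is, within 0.9 kcal/mol in eight cases of ten; the barriers themselves move no further in this class: 0.3 kcal/mol in the median against 0.3 kcal/mol; the 0.9 kcal/mol comes from the spread of the gaps' moves and says nothing of the error of the continuum model. For this pair the gap's move is 0.9 kcal/mol: within the 0.9 kcal/mol that covers eight cases of ten; the pair's order holds: the 4-cyanophenyl member has the lower barrier in the gas phase and in the conductor-like model of acetonitrile.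

How often such an estimate holds was counted on some computed cases of the class; for further cases it may hold less often.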